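`COC(=O)C[C:2]#[N+:4][S-:7].O=C[CH:1]=[CH2:8]>>COC(=O)C[C:2]1=[N:4][S:7][C@H:1](C=O)[CH2:8]1`

`COC(=O)C[C:2]#[N+:4][S-:7].c1csc([CH:1]=[CH2:8])n1>>COC(=O)C[C:2]1=[N:4][S:7][C@H:1](c2nccs2)[CH2:8]1`

One class holds both reactions shown: taken from left to right as drawn, either one is a 1,3-dipolar cycloaddition of a nitrile sulfide to an alkene.

Both members start from the same nitrile sulfide. Its carbon C2 carries a methylene group that bears a methyl ester, C2 is triple-bonded to N4, N4 is joined to S7, and the drawing puts a plus charge on N4 and a minus charge on S7. The partner on the left-hand side of each member is a terminal alkene, with C8 as its methylene end and C1 as the carbon that carries the group. On the right-hand side of each member stands one neutral molecule built around a five-membered ring. The ring runs C2, N4, S7, C1, C8 and back to C2. Two bonds are new on the right: C2-C8 forms between the nitrile carbon and the methylene end, and S7-C1 forms between the sulfur and the substituted alkene carbon. C2-N4, triple on the left, is a double bond on the right, C8-C1 drops to a single bond, and the two formal charges are gone. The one change from member to member is the group on C1. The formyl member has a formyl group there, and the thiazol-2-yl member has a thiazol-2-yl group, joined through the ring carbon between its nitrogen and its sulfur. On the left-hand side that group sits directly on the alkene carbon C1; on the right-hand side it sits directly on the ring carbon C1, which holds the new bond to S7.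

Structures are not part of the comparison: reactants and products are those of B3LYP-D3(BJ)/def2-SVP, and so are the harmonic frequencies; lower means more negative or less positive, and a lower member is named only where the two differ by more than 1.0 kcal/mol; the level B3LYP-D3(BJ)/def2-SVP and the gas phase are common to the four reaction energies; either member's reaction energy is a difference between the separate, relaxed molecules of the two sides: right-hand side less left-hand side; in the free energies the temperature is 298.15 K and each molecule is an ideal gas at 1 atm; where two molecules become one, the free motion of two is traded for vibration in one, and the entropy so lost puts the reaction energy in free energy above the electronic one. In electronic energy, -47.0 kcal/mol is computed as the reaction energy of the formyl member, -46.4 kcal/mol as that of the thiazol-2-yl member: a difference of 0.6 kcal/mol, too close to call. In free energy the reaction energy of the formyl member is -29.7 kcal/mol and that of the thiazol-2-yl member -27.5 kcal/mol; the formyl member's reaction energy is the lower of the two, by 2.2 kcal/mol. Subtracting the formyl member's reaction energy from the thiazol-2-yl member's gives the energy of a formal exchange: the thiazol-2-yl member's reaction forwards, the formyl member's backwards. The step from electronic energy to free energy changes the reaction energy of the formyl member by +17.3 kcal/mol and that of the thiazol-2-yl member by +18.9 kcal/mol; the difference was +0.6 kcal/mol and becomes +2.2 kcal/mol: a change of 1.6 kcal/mol. The count for this class covers 1,131 pairs built from 621 reactions: the median sizes are 17.4 kcal/mol for the shift of a reaction energy and 0.7 kcal/mol for the change of a difference; in eight pairs out of ten the change stays at 1.4 kcal/mol or less; a lower member is named in electronic energy in 879 pairs; in free energy that member stays lower in 802, gives way in none, and the call is too close in 77; this pair is one of the pairs counted for the class. If a further pair from the class is to be judged, take the difference as it stands in electronic energy and use that value in free energy: eight pairs out of ten stay within 1.4 kcal/mol; in 802 of the 879 ranked pairs the lower member stays the same; one reaction energy alone shifts by 17.4 kcal/mol in the median, at least double the 0.7 kcal/mol of a difference; the 1.4 kcal/mol reflects how the differences scatter, not how accurate the harmonic treatment is. Held against that rule, this pair's difference changes by 1.6 kcal/mol, outside the rule's 1.4 kcal/mol; no ranking can be given in electronic energy; in free energy the formyl member is the lower.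

How often such an estimate holds was counted on some computed cases of the class; for further cases it may hold less often.

With the geometries unchanged, a better level, ωB97M-V/def2-TZVP, gives electronic reaction energies of -54.3 kcal/mol for the formyl member and -53.9 kcal/mol for the thiazol-2-yl member.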